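`O=[C:5]([N:9]=[N+:2]=[N-:1])[C:8]1(c2ccncc2)CCC1>>[N:1]#[N:2].O=[C:5]=[N:9][C:8]1(c2ccncc2)CCC1`

`O=[C:5]([N:9]=[N+:2]=[N-:1])[C:8]1(C2OCCO2)CCC1>>[N:1]#[N:2].O=[C:5]=[N:9][C:8]1(C2OCCO2)CCC1`

The two reactions shown share their class: either one, taken from left to right as drawn, is a Curtius rearrangement.

The two structures differ in a single group: the 4-pyridyl member carries a 4-pyridyl group on C8 where the 1,3-dioxolan-2-yl member carries a 1,3-dioxolan-2-yl group. The left-hand side of each reaction holds one molecule, an acyl azide: C8, a carbon of a cyclobutane ring, is bonded to the carbonyl carbon C5, and C5 bears the azide chain N9, N2, N1. The right-hand side holds two molecules: dinitrogen, made up of N1 and N2, and an isocyanate, in which C8 is bonded to N9 and N9 to C5. In both members the right-hand side has one new bond, C8-N9, and two bonds of the left-hand side are gone, C8-C5 and N9-N2. C5-N9, a single bond on the left-hand side, rises to a double bond. N2-N1 is drawn double on the left-hand side and triple on the right-hand side. The changed group stands on C8 on both sides, so it sits on an atom whose bonds change. The 4-pyridyl group is joined to C8 through the ring carbon opposite its nitrogen, the 1,3-dioxolan-2-yl group through the ring carbon between its two oxygens.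

Two reaction energies within 1.0 kcal/mol of each other are too close to call; otherwise the more negative one is named as the lower; right-hand side less left-hand side, taken between the separate, relaxed molecules of the two sides: that is either member's reaction energy; the same structures, those optimised in the gas phase, are used in both media; neither the kind of energy nor the level changes: each number is an electronic reaction energy at B3LYP-D3(BJ)/def2-SVP.

In the gas phase, -43.5 kcal/mol is computed as the reaction energy of the 4-pyridyl member, -48.7 kcal/mol as that of the 1,3-dioxolan-2-yl member; the 1,3-dioxolan-2-yl member's reaction energy is the lower of the two, by 5.2 kcal/mol.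

In a conductor-like polarizable continuum model of acetonitrile the reaction energy of the 4-pyridyl member is -43.1 kcal/mol and that of the 1,3-dioxolan-2-yl member -47.3 kcal/mol; the 1,3-dioxolan-2-yl member's reaction energy is the lower of the two, by 4.2 kcal/mol.

Subtracting the 4-pyridyl member's reaction energy from the 1,3-dioxolan-2-yl member's gives the energy of a formal exchange: the 1,3-dioxolan-2-yl member's reaction forwards, the 4-pyridyl member's backwards.

Between the gas phase and the conductor-like model of acetonitrile the shifts in reaction energy are +0.4 kcal/mol for the 4-pyridyl member, +1.4 kcal/mol for the 1,3-dioxolan-2-yl member; the difference reads -5.2 kcal/mol in the gas phase and -4.2 kcal/mol in the conductor-like model of acetonitrile and so changes by 1.0 kcal/mol.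

For 297 counted pairs from 203 reactions of the class, this change of medium shifts a reaction energy by 0.6 kcal/mol and the difference within a pair by 0.4 kcal/mol, median sizes; in eight pairs out of ten the difference changes by at most 0.9 kcal/mol; for the 148 pairs that can be ranked in the gas phase, the ranking in the conductor-like model of acetonitrile is the same in 124, reversed in none and too close to call in 24; this pair was itself counted for the class.

For a pair of the class that was not counted, the difference in the conductor-like model of acetonitrile can be put equal to the one in the gas phase, a rule that is off by 0.9 kcal/mol or less eight times out of ten; the lower member stays the lower in 124 of 148 pairs that can be ranked; a difference changes by 0.4 kcal/mol in the median, a reaction energy on its own shifts by 0.6 kcal/mol: more, though not twice as much; whether the continuum model is right in itself, these counts do not say.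

Carried over unchanged, this pair's difference would be off by 1.0 kcal/mol, outside the 0.9 kcal/mol allowed; the 1,3-dioxolan-2-yl member stays the lower member, in the gas phase and in the conductor-like model of acetonitrile.

How often such an estimate holds was counted on some computed cases of the class; for further cases it may hold less often.

For steps of this kind the more reliable ωB97M-V/def2-TZVP puts the gas-phase reaction energy about 9 kcal/mol lower than B3LYP-D3(BJ)/def2-SVP does.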